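On the left of `O=[C:8]=[CH:9]F.CC(C(C)C)=[C:7]=[O:4]>>C/C(C(C)C)=[C:7]1/[C@H:9](F)[C:8](=O)[O:4]1`, C9 carries fluorine and one hydrogen and is double-bonded to C8, which bears an oxygen. In the other ketene, C7 is double-bonded to O4 and to a carbon that bears a methyl and an isopropyl group. Two bonds form, C9-C7 and C8-O4, while C9-C8 and C7-O4 each drop to a single bond. The product holds a four-membered ring with an exocyclic carbon-carbon double bond. The step drawn here, read from left to right, is a [2+2] cycloaddition of two ketenes to a 4-alkylidene beta-lactone (the diketene type).

The forecaster reasoned that the lone pairs of fluorine would push electron density onto C9 (probably a mistake, since C9 owes its nucleophilicity to the oxygen on C8 rather than to fluorine) and that C9 would attack the electrophilic C7. It reasoned that O4 would then close onto C8 in a staged, zwitterionic approach. The forecaster expected the methyl and isopropyl groups to hinder the approach, and it judged the barrier likely to lie below that of a pair of unsubstituted ketenes. For the overall balance, the forecaster argued that two weak cumulene pi bonds would give way to two single bonds, one of them a strong carbon-oxygen bond. The cost of the four-membered lactone and the lost cumulene stabilization should oppose that gain, but the balance should still be downhill.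

Energies are given in electronic energy at ωB97M-V/def2-TZVP//B3LYP-D3(BJ)/def2-SVP in the gas phase, unless something else is named, and a barrier is counted from the separated molecules. For the saddle point, the calculation gives a 14.8 kcal/mol barrier in electronic energy above the separated molecules at ωB97M-V/def2-TZVP//B3LYP-D3(BJ)/def2-SVP in the gas phase. The blind forecast of 27.0 kcal/mol for the barrier in electronic energy above the separated molecules at ωB97M-V/def2-TZVP//B3LYP-D3(BJ)/def2-SVP in the gas phase lies 12.2 kcal/mol over the calculated value. The step as a whole has a reaction energy of -43.2 kcal/mol in electronic energy between the separate, relaxed molecules of the two sides at ωB97M-V/def2-TZVP//B3LYP-D3(BJ)/def2-SVP in the gas phase. The blind forecast of -24.0 kcal/mol for the reaction energy in electronic energy between the separate, relaxed molecules of the two sides at ωB97M-V/def2-TZVP//B3LYP-D3(BJ)/def2-SVP in the gas phase lies 19.2 kcal/mol over the calculated value.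

The count can also begin elsewhere, which yields a 17.9 kcal/mol barrier in electronic energy above the complex of the two partners at ωB97M-V/def2-TZVP//B3LYP-D3(BJ)/def2-SVP in the gas phase. Counted from the complex of the two partners the barrier in electronic energy at B3LYP-D3(BJ)/def2-SVP in the gas phase is 5.6 kcal/mol higher than counted from the separated molecules. The depth of the complex is no sharp number here: in a double-zeta basis close partners borrow each other's basis functions, and that lowers both the complex and the transition state by a few kcal/mol against the separated molecules.

Next comes the level of theory, with the geometries left untouched. With the saddle point and the minima on both sides kept as optimised at B3LYP-D3(BJ)/def2-SVP, the barrier in electronic energy above the separated molecules in the gas phase comes to 12.4 kcal/mol at B3LYP-D3(BJ)/def2-SVP, 16.7 kcal/mol at ωB97X-D/6-311+G(d,p), 16.9 kcal/mol at ωB97X-D/def2-TZVP and 14.8 kcal/mol at ωB97M-V/def2-TZVP. The same numbers can also be read as shifts. Set against B3LYP-D3(BJ)/def2-SVP, ωB97X-D/6-311+G(d,p)//B3LYP-D3(BJ)/def2-SVP raises the barrier, counted from the separated molecules, by 4.4 kcal/mol, both in electronic energy in the gas phase. Likewise, set against B3LYP-D3(BJ)/def2-SVP, ωB97X-D/def2-TZVP//B3LYP-D3(BJ)/def2-SVP raises the barrier, counted from the separated molecules, by 4.5 kcal/mol, both in electronic energy in the gas phase.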